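Bonds to make and break in `[H]/[N:8]=[N+:7](/[C:5](C)=[CH:3]\[C-:9]=C)[CH2:2]C>>[H]/[N:8]=[N:7]/[C:5](C)=[CH:3]\[C:9](=C)[CH2:2]C`: C2-C9 forms, C2-N7 breaks. Sorted by what happens to the bonds, this step stands with steps that start from one molecule, from a public data set, recomputed alike, in which likewise a carbon-carbon bond forms and a carbon-nitrogen bond breaks. The sorting looks at the changing bonds and at which of them share an atom, at nothing beyond in the molecule; the members hold up to 10 non-hydrogen atoms. The reactant is one open-chain molecule, neutral overall, with two formal charges: plus on N7, minus on C9. N7 has three neighbours. It is double-bonded to N8, which bears a hydrogen, singly bonded to C5, and it holds an ethyl group through the methylene carbon C2. C5 carries a methyl group and is double-bonded to C3, which bears one hydrogen. C3 is singly bonded to C9. C9 has no hydrogen and ends the chain with a double bond to a terminal methylene. C2 is attached to N7 at one end of the four-atom stretch N7, C5, C3, C9, and C2-C9 reaches the other end. Besides N7, C2 bears two hydrogens and the methyl group of the ethyl. The product has no formal charges: C9 now bears the ethyl group through C2, along with C3 and the terminal methylene, and N7 is left with N8 and C5. Electronic energies in the gas phase, barriers from the minimum at the reactant end of the path; both levels on geometries from B3LYP-D3(BJ)/def2-SVP. This step's barrier reads 48.5 kcal/mol at B3LYP/def2-SVP and 47.5 kcal/mol at B3LYP-D3(BJ)/def2-SVP, a move by -1.0 kcal/mol. Its class, 155 steps computed alike, has a median of +0.3 kcal/mol for that change, with eight of ten from -0.3 kcal/mol to +0.8 kcal/mol: this step lies under the lower end of that span. In the median the class hardly moves, by +0.3 kcal/mol: what matters is the allowance; for a next step computed alike expect the barrier at B3LYP-D3(BJ)/def2-SVP within 0.6 kcal/mol of its barrier at B3LYP/def2-SVP plus the class's median: the sum lay that near in eight of ten or more of the steps counted. Left as it stands, this step's 48.5 kcal/mol at B3LYP/def2-SVP lies 1.0 kcal/mol from its barrier at B3LYP-D3(BJ)/def2-SVP; once the median is added the distance is 1.3 kcal/mol (the sum: 48.8 kcal/mol): outside the allowance; for this one step adding the median widens the miss. The 155 steps counted include this step.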